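`C[CH3:5].[H]/[N:1]=[NH+:4]\[C-:7]=C`

A methyl group sits next to the reacting carbon C5 of ethane, and a terminal methylene group sits on the reacting carbon C7 of the other molecule, an open chain of two carbons and two nitrogens: `C[CH3:5].[H]/[N:1]=[NH+:4]\[C-:7]=C>>C=[C:7]([NH:4][NH2:1])[CH2:5]C`

What kind of step is this? In this step, as in every member of its class, a carbon-carbon bond forms, a hydrogen-nitrogen bond forms, a carbon-hydrogen bond breaks and a nitrogen-nitrogen double bond becomes a single bond; the members are steps that start from two molecules, all from a public data set and recomputed here. The sorting looks at the changing bonds and at which of them share an atom, at nothing beyond in the molecules; the members hold up to 9 non-hydrogen atoms.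

What does each molecule bring to the step? In ethane, C5 carries three hydrogens, H5 among them, and a bond to the methyl carbon. The other molecule runs from the methylene carbon through C7 and N4 to N1. C7 has a double bond to the methylene carbon, a single bond to N4, a formal negative charge and no hydrogen. N4 carries one hydrogen and a formal positive charge. N1, at the end of the chain, carries one hydrogen and a double bond to N4.

Which atoms change partners? C5-H5 breaks, and H5 passes to the far end of the chain, where N1-H5 forms. C5-C7 forms, and N4-N1 drops to a single bond.

What is new in the product? C7 now bears an ethyl group beside the methylene carbon and N4. N4 bears one hydrogen, and N1 bears two, the former H5 among them. The product is a neutral molecule.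

Geometries from B3LYP-D3(BJ)/def2-SVP; on them electronic energies in the gas phase, barriers from the separated molecules.

-0.3 kcal/mol: by so much this step's barrier moves from M06-2X/def2-TZVP, 29.0 kcal/mol, to ωB97M-V/def2-TZVP, 28.7 kcal/mol. For that change the class's median is -0.9 kcal/mol over 44 steps computed alike; eight of ten lie between -1.4 kcal/mol and -0.1 kcal/mol; this step lies inside that span. For a next step computed alike expect the barrier at ωB97M-V/def2-TZVP within 0.8 kcal/mol of its barrier at M06-2X/def2-TZVP plus the class's median: it held in eight of ten or more of these steps. Left as it stands, this step's 29.0 kcal/mol at M06-2X/def2-TZVP lies 0.3 kcal/mol from its barrier at ωB97M-V/def2-TZVP; adding the median gives 28.1 kcal/mol and leaves 0.6 kcal/mol: within the allowance; here the barrier at M06-2X/def2-TZVP taken as it is lies nearer than the sum. The 44 steps counted include this step.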